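`[H]/[N:13]=[C:3](C(=C)C)\[C:2](N)=[CH:14]/[OH:10]>>C=C(C)/[C:3]([NH2:13])=[C:2](\N)[CH:14]=[O:10]` is the first reaction and `C/[N:5]=[N+:8](/[NH-:7])[CH:11]=O>>C/[N:5]=[N:8]/[NH:7][CH:11]=O` is the second reaction. Each turns one molecule into one isomer, and the two share no molecule.

The first reaction starts from `[H]/[N:13]=[C:3](C(=C)C)\[C:2](N)=[CH:14]/[OH:10]`. Its reacting heavy atoms make a chain of five: N13, C3, C2, C14 and O10. N13 is an imine nitrogen, doubly bonded to C3 and carrying one hydrogen. C3 bears in addition an isopropenyl group, a carbon with a terminal methylene end and a methyl group. C2 is singly bonded to C3, carries an amino group and is doubly bonded to C14. C14 holds one hydrogen and the hydroxyl oxygen O10, and O10 holds H10. The molecule is an enol joined to an imine through the single bond between C3 and C2. Counted off the drawing, hydrogen is attached at ten places: one on N13, two on the methylene end, three on the methyl group, two on the amino group, one on C14, and H10 on O10.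

One bond forms and one breaks. N13-H10 forms and O10-H10 breaks, and H10 passes from oxygen to nitrogen. Four bonds of the chain between the two ends change their drawn order in alternation. C14-O10 rises to a double bond, C2-C14 drops to a single bond, C3-C2 rises to a double bond, and C3-N13 drops to a single bond. At the transition state the reacting atoms H10, O10, C14, C2, C3 and N13 form a ring of six atoms. The product `C=C(C)/[C:3]([NH2:13])=[C:2](\N)[CH:14]=[O:10]` has an aldehyde group at C14 where the enol stood, and an amino group at N13 where the imine stood. The isopropenyl group on C3 and the amino group on C2 are drawn the same on both sides. What is there at the end and was absent at the start is the carbonyl group and the double bond between the two amino-bearing carbons C3 and C2; what is gone is the hydroxyl group and the imine.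

All barriers here stand at ωB97M-V/def2-TZVP on geometries from B3LYP-D3(BJ)/def2-SVP in the gas phase; each barrier is counted from the minimum at the reactant end of the path. Temperature 298.15 K; zero-point and thermal terms from a frequency calculation at B3LYP-D3(BJ)/def2-SVP. The barrier of the first reaction, kind by kind, in kcal/mol: 22.5 (electronic energy), 19.5 (with zero-point energy), 19.1 (enthalpy), 20.1 (free energy, harmonic, 1 atm), 19.9 (free energy, low modes after Grimme, 1 M).

The second reaction starts from `C/[N:5]=[N+:8](/[NH-:7])[CH:11]=O`. It is built on a chain of three nitrogen atoms. N5 carries a methyl group and is doubly bonded to the middle nitrogen N8. N8 has a positive formal charge and two other substituents, the nitrogen N7 and the formyl carbon C11. N7 holds one hydrogen and a negative formal charge. C11 is doubly bonded to oxygen and holds one hydrogen. Hydrogen is attached at five places: three on the methyl group, one on N7 and one on C11.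

N7-C11 forms and C11-N8 breaks. The formyl group moves from the middle nitrogen to its charged neighbour and takes its oxygen and its hydrogen along unchanged. In the product `C/[N:5]=[N:8]/[NH:7][CH:11]=O` both formal charges are gone. N8 is left with two partners, N5 and N7, and the bond between N5 and N8 is drawn double on both sides. N7 now bears a hydrogen and the formyl group, and with C11 it is a formamide unit at the end of the nitrogen chain.

For the second reaction, in kcal/mol: 18.3 in electronic energy, 17.1 with zero-point energy, 16.9 as an enthalpy, 17.3 as a free energy (harmonic, 1 atm), 17.1 as a free energy (low modes after Grimme, 1 M). From 1 atm to 1 M neither free-energy barrier moves: in each reaction one species becomes one saddle point. What is left of the last step once the standard state is set aside, about -0.2 in the first reaction and about -0.1 kcal/mol in the second, is the low modes' treatment after Grimme.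

Read off the drawings, the two reactions are alike in several respects. Each moves one group from one atom to another inside one molecule, each forms one bond and breaks one, and each ends with a carbonyl group that holds a hydrogen. They differ in much else. The migrating group is a single hydrogen atom in the one and a formyl group of three atoms in the other. The hydrogen travels between the two ends of a chain of five heavy atoms, and four bonds of that chain are redrawn; the formyl group travels between two directly bonded nitrogen atoms. The enol and its product are drawn uncharged, whereas the nitrogen chain starts with two formal charges and ends uncharged. The carbonyl group is made in the hydrogen transfer and is present from the start in the formyl shift. The molecules differ also in their atoms: six carbon, two nitrogen and one oxygen in the enol; two carbon, three nitrogen and one oxygen in the charged chain. On the atoms that change partners, in the first reaction a hydrogen is among the atoms whose bonds form or break, in the second reaction none is; both start from one molecule and end as one.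

For the enol that passes its hydrogen to the imine nitrogen, the first reaction's zero-point step, -3.0 kcal/mol, lies between the first and the last tenth of the 250 reactions from one molecule, where a hydrogen goes from oxygen to nitrogen: median -3.2, first and last tenth -4.1 and -2.3 kcal/mol. Turning to the formyl shift, -1.2 kcal/mol is the second reaction's zero-point step; the 5,257 reactions from one molecule with no hydrogen among the atoms whose bonds form or break have a median of -1.9, with the first tenth at -3.3 and the last at -0.8 kcal/mol: it lies between the two tenths. Hydrogen transfer and formyl shift side by side: zero-point energy shifts the first reaction's barrier by -3.0 and the second reaction's by -1.2 kcal/mol; 1.8 kcal/mol lies between the two steps, and the lower one is the first reaction's. Counted off the drawings, ten bonds to hydrogen stand in the enol and five in the charged chain; the first reaction has ten modes above 2,500 cm-1 in the reactant and nine at the saddle point; the second has five and five; in both the first count equals the number of bonds to hydrogen atoms. In the calculation, for the migrating hydrogen and the migrating formyl group in turn, the modes above 2,500 cm-1 move the first reaction's barrier by -5.5 and the second's by +0.1 kcal/mol: the first reaction's part is the lower by 5.6 kcal/mol; all other modes together move the first's by +2.5 and the second's by -1.3 kcal/mol. As in 79 of 100 pairs of this kind, the reaction with a hydrogen among the atoms whose bonds form or break has the lower zero-point step. The modes above 2,500 cm-1 are the stretches of the bonds to hydrogen; in the first reaction the one such bond that breaks has no stretch of that kind at the saddle point: it has become the motion over the barrier, which carries no zero-point energy: so the first reaction's barrier with zero-point energy falls. Between the hydrogen transfer and the formyl shift, the first reaction's barrier is the higher in both: by 4.2 kcal/mol in electronic energy and by 2.8 kcal/mol in free energy (low modes after Grimme, 1 M), a gap narrower by 1.4 kcal/mol.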